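Which bonds change when this ring gives off carbon monoxide, and what stands on each side of the step?

Start with the groups at the reacting atoms in the drawing, `COC(=O)[C:5]1=[C:1](C(F)(F)F)[N:8](C)[C:6](=[O:2])[C:7]1=O>>COC(=O)[C:5](/[C:1](C(F)(F)F)=[N:8]/C)=[C:7]=O.[C-:6]#[O+:2]`: a methyl group sits on N8, a trifluoromethyl group on C1 and a methyl ester group on C5, while C6 and C7 are neighbouring carbonyl carbons, with O2 on C6.

As drawn, from left to right, this step is a loss of carbon monoxide from a pyrrole-2,3-dione to an imidoylketene.

The left side is one molecule, `COC(=O)[C:5]1=[C:1](C(F)(F)F)[N:8](C)[C:6](=[O:2])[C:7]1=O`, and its five-membered ring is made up of C5, C1, N8, C6 and C7. In that ring, C5 and C1 share a carbon-carbon double bond, and N8 is bonded to both C1 and C6.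

The right side holds two molecules: the open-chain imidoylketene `C/[N:8]=[C:1](/[C:5](=[C:7]=O)C(=O)OC)C(F)(F)F` and carbon monoxide `[C-:6]#[O+:2]`, which is built from C6 and O2. Two bonds break, N8-C6 and C6-C7, and these are the two ring bonds at C6. No new bond joins two atoms that stood apart on the left. The new multiple bonds lie between atoms that were already bonded. N8-C1 rises to a double bond, C7-C5 rises to a double bond, and C5-C1 drops to a single bond. C6-O2, drawn double on the left, is drawn triple on the right, with a formal negative charge on C6 and a formal positive charge on O2. In the imidoylketene, C7 carries two double bonds, one to C5 and one to its oxygen, and C1 links the trifluoromethyl group, C5 and N8.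

Both levels are run on one set of geometries, from B3LYP-D3(BJ)/def2-SVP; the energies are electronic, in the gas phase; each reaction energy is taken between the separate, relaxed molecules of the two sides.

This step's reaction energy reads 35.2 kcal/mol at B3LYP-D3(BJ)/def2-SVP and 24.4 kcal/mol at ωB97M-V/def2-TZVP; the shift is -10.8 kcal/mol.

In this class, with 226 steps counted, the median shift is -10.5 kcal/mol, with eight of ten between -11.2 kcal/mol and -9.6 kcal/mol; among those counted, this step lies inside that span.

As to a further step of the class, the estimate of the reaction energy at ωB97M-V/def2-TZVP is the value at B3LYP-D3(BJ)/def2-SVP less 10.5 kcal/mol; 0.9 kcal/mol is the margin, that span's farthest reach from its median; the margin tells how well the one level can stand in for the other in this class, not how accurate either is.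

Worked on this step, 35.2 kcal/mol less 10.5 kcal/mol makes 24.7 kcal/mol; the calculation at ωB97M-V/def2-TZVP has 24.4 kcal/mol; the two values lie 0.3 kcal/mol apart, inside the margin.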